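`[CH2:7]=[N+:8]=[N-:3].C[Si](C)(C)[C:9](C)=[CH2:1]>>C[Si](C)(C)[C@:9]1(C)[N:3]=[N:8][CH2:7][CH2:1]1`

`[CH2:7]=[N+:8]=[N-:3].C[C:9]([N+](=O)[O-])=[CH2:1]>>C[C@@:9]1([N+](=O)[O-])[N:3]=[N:8][CH2:7][CH2:1]1`

As drawn, from left to right, either reaction is a 1,3-dipolar cycloaddition of a diazo compound to an alkene.

What stays the same in both reactions is the diazomethane, the propene frame of the alkene and the way the ring is put together. Diazomethane is a chain of three atoms, C7 to N8 to N3, with a plus charge drawn on N8 and a minus charge on N3. In the alkene, C1 is the bare methylene end and C9 is the inner alkene carbon, which carries a methyl group. Two bonds form, C7-C1 and N3-C9, one at each end of the diazo chain. C7-N8 drops to a single bond and C1-C9 drops to a single bond; no atom leaves. The one change is the second group on C9: the trimethylsilyl member has a silicon atom bonded there, with its three methyl groups, and the nitro member has the nitrogen of a nitro group bonded there. The changed group therefore sits directly on an atom that gains a bond, the C9 end of N3-C9. Each product is a five-membered ring of C9, N3, N8, C7 and C1, a pyrazoline with a nitrogen-nitrogen double bond, and the charges drawn on N8 and N3 are gone. In both products C9 is a ring carbon holding the methyl group, the changed group, N3 and C1.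

Both members' barriers are counted from the separated molecules; no lower barrier is named where the two lie within 1.0 kcal/mol; the barriers are given in electronic energy, all of them at B3LYP-D3(BJ)/def2-SVP; one set of geometries, from the gas phase, serves both media. For the trimethylsilyl member the barrier in the gas phase is 10.3 kcal/mol, for the nitro member it is 5.6 kcal/mol; between the two lies a gap of 4.7 kcal/mol, the nitro member being the lower. In a conductor-like polarizable continuum model of acetonitrile the calculation gives 11.2 kcal/mol for the trimethylsilyl member and 3.5 kcal/mol for the nitro member: the two lie 7.7 kcal/mol apart, and the nitro member has the lower barrier. From the gas phase to the conductor-like model of acetonitrile the trimethylsilyl member's barrier moves by +0.9 kcal/mol and the nitro member's by -2.1 kcal/mol; with its sign, as the nitro member's barrier less the trimethylsilyl member's, the gap reads -4.7 kcal/mol and then -7.7 kcal/mol: a move of 3.0 kcal/mol. Taking the counted pairs of the class together, 120 pairs of 137 reactions, the same change of medium moves a barrier by 0.8 kcal/mol in the median and a pair's gap by 0.5 kcal/mol, sizes without sign; eight of ten gaps move by 1.1 kcal/mol or less; counted over the 100 pairs whose gap is called in the gas phase: the same order in the conductor-like model of acetonitrile in 95, the other order in none, too close to call in 5; the count takes in this pair too. As for a further pair of this class, carry the gap over from the gas phase to the conductor-like model of acetonitrile unchanged and allow 1.1 kcal/mol, which covers eight cases of ten; a barrier by itself moves by 0.8 kcal/mol in the median, more than a gap (0.5 kcal/mol) but less than twice as far; how true the continuum model is lies outside these numbers. For this pair the gap's move is 3.0 kcal/mol: beyond the 1.1 kcal/mol that covers eight cases of ten; the pair's order holds: the nitro member has the lower barrier in the gas phase and in the conductor-like model of acetonitrile.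

How often such an estimate holds was counted on some computed cases of the class; for further cases it may hold less often.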